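`FC(F)[C:3]#[N+:4][S-:6].C[C:8](C)=[CH:2]c1ccco1`

A difluoromethyl group sits on C3 of `FC(F)[C:3]#[N+:4][S-:6]`; C3 is triply bonded to N4, which carries a formal positive charge, and N4 is bonded to S6, which carries a formal negative charge. In the alkene `C[C:8](C)=[CH:2]c1ccco1`, two methyl groups sit on C8, and C8 bears no hydrogen, while C2 bears one hydrogen and a furan ring, joined through the ring carbon next to the furan oxygen. The product is `C[C:8]1(C)[S:6][N:4]=[C:3](C(F)F)[C@@H:2]1c1ccco1`. As drawn, from left to right, this step is a 1,3-dipolar cycloaddition of a nitrile sulfide to an alkene.

Two bonds form between the two molecules. The new bond C3-C2 joins the carbon with the difluoromethyl group to the carbon with the furan ring. The new bond S6-C8 joins the sulfur to the carbon with the two methyl groups. C2-C8 drops to a single bond. C3-N4, drawn triple in the reactant, is drawn double in the product. N4 and S6 carry no formal charge in the product, which is drawn neutral. The product holds a five-membered ring of C8, S6, N4, C3 and C2, with the furan ring and the difluoromethyl group on neighbouring ring atoms and the two methyl groups on the ring carbon bonded to sulfur. C2 is the one stereocentre of the product and is drawn as a single configuration.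

The structures are the gas-phase ones throughout, and a solvent model is laid on them in single-point calculations; each barrier stands above the separated molecules; barriers are told in electronic energy, at B3LYP-D3(BJ)/def2-SVP. This step's barrier is 3.1 kcal/mol in the gas phase and 5.3 kcal/mol in a conductor-like polarizable continuum model of acetonitrile: a change of +2.2 kcal/mol. Among the steps counted for the class, 570 in all, eight of ten shifts lie from +1.7 kcal/mol to +4.4 kcal/mol, around a median of +2.6 kcal/mol; this step belongs to those counted and lies within that span. Should a further step of the class come up, to get the barrier in the conductor-like model of acetonitrile, add 2.6 kcal/mol to the one in the gas phase, plus or minus 1.8 kcal/mol, the span's greatest distance from the median; the margin is on the shift alone, not on how true the continuum model is; more than half of the median shift is margin here (1.8 kcal/mol of 2.6 kcal/mol): the direction carries to a further step, the size much less so. With this step's own numbers the rule reads 3.1 kcal/mol plus 2.6 kcal/mol, or 5.7 kcal/mol, beside 5.3 kcal/mol computed in the conductor-like model of acetonitrile; the two lie 0.4 kcal/mol apart, inside the margin; without the 2.6 kcal/mol of the rule the gap is 2.2 kcal/mol.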